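The forecaster could see the structures and the bonds that change, and it could see no number from the calculation. It could see no length, no energy and no bond order, so each figure it named would be an estimate. The step as drawn runs `C[C:3]1=[C:7](C=O)[C@@H:2]2[O:9][C:8](=O)[C@@:1]1(F)[CH:6]=[CH:11]2>>O=[C:8]=[O:9].C[c:3]1[c:1](F)[cH:6][cH:11][cH:2][c:7]1C=O`.

The step drawn here, read from left to right, is a retro-Diels-Alder loss of carbon dioxide from the bicyclic adduct of a 2-pyrone and an alkyne.

On the left stands a bicyclic lactone. Its six-membered carbocycle runs C1, C3, C7, C2, C11, C6 and carries two double bonds, C3-C7 and C6-C11. C1 carries the fluorine, C3 the methyl group and C7 the aldehyde group. The bridgeheads C1 and C2 are linked by the ester group of the lactone: C1 is bonded to C8, and C2 is bonded to O9. C1-C8 and C2-O9 break, C8 and O9 leave as carbon dioxide, and the carbocycle ends up as a benzene ring with the same three substituents. Three questions follow from the drawing: how high the climb is, how long the two breaking bonds are at the top of it, and how far the bonds have come there.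

From the structures one would expect a strong driving force, with a new benzene ring and a small stable molecule as the reward. The forecaster reasoned that a step with such a driving force should resemble the reactant at its transition state, so the position should be early. The forecaster thought the two double bonds already in the ring would flatten it and ease the climb. The forecaster reasoned that C1-C8 should be the weaker bond and should stretch further at the saddle point. It thought C2-O9 should be the less stretched of the two, with O9 keeping some hold on C2. The forecaster concluded with a figure for the barrier, a figure for each of the two distances and an early transition state.

What does the calculation make of the two bridge bonds? In the optimised structures the carbon-carbon bridge bond runs from a C1-C8 distance of 1.56 Å at the reactant end of the path to a C1-C8 distance of 1.79 Å at the transition state. The forecast of 2.30 Å for C1-C8 was 0.51 Å too long. Along the same path the carbon-oxygen bridge bond runs from a C2-O9 distance of 1.47 Å at the reactant end of the path to a C2-O9 distance of 1.88 Å at the transition state. The forecast of 2.02 Å for C2-O9 was 0.14 Å too long, which counts as a hit. The guess that C1-C8 would stretch further than C2-O9 does not hold: C2-O9 is the more stretched of the two.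

Bond orders come next. Bond orders are Wiberg bond orders in the IAO basis and charges are IAO charges, at B3LYP-D3(BJ)/def2-SVP. The bond order of C2-O9 at the transition state, 0.47, is smaller than that of C1-C8, 0.58. The bonds drawn double in the lactone have a C6-C11 bond order of 1.72 at the transition state and a C3-C7 bond order of 1.52. Around C1 the ring has a C1-C6 bond order of 1.08 and a C1-C3 bond order of 1.08. Around C2 the ring has a C11-C2 bond order of 1.15 and a C2-C7 bond order of 1.15. The leaving fragment has an O9-C8 bond order of 1.40.

How far along are the two breaking bonds? C1-C8 stands at 32% of its change in bond order, and C2-O9 stands at 47% of its change in bond order. On average the two breaking bonds stand at 39% of their change in bond order, and the structure has a synchronicity of 0.81 at the transition state. The blind forecast that the transition state would be early holds: this is an early transition state.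

That leaves the energy. Unless something else is named, an energy here is an electronic energy with zero-point energy at ωB97M-V/def2-TZVP on geometries from B3LYP-D3(BJ)/def2-SVP in the gas phase, and a barrier is counted from the minimum at the reactant end of the path. For the whole step the calculation has a -50.0 kcal/mol reaction energy in electronic energy with zero-point energy between the minima at the two ends of the path at ωB97M-V/def2-TZVP//B3LYP-D3(BJ)/def2-SVP in the gas phase. The path has a single stage.

Two checks on the surroundings come next. Going from the gas phase to the SMD (solvation model based on density) continuum model of acetonitrile at B3LYP-D3(BJ)/def2-SVP, in electronic energy, moves the barrier, counted from the reactant at its lowest located minimum, by 0.3 kcal/mol, which counts as about the same. Going from the gas phase to the SMD (solvation model based on density) continuum model of toluene at B3LYP-D3(BJ)/def2-SVP, in electronic energy, moves the barrier, counted from the reactant at its lowest located minimum, by 0.1 kcal/mol, which counts as about the same.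

Now the height of the climb itself. The barrier in electronic energy with zero-point energy above the minimum at the reactant end of the path in the gas phase, always with the saddle point and the minima on both sides as optimised at B3LYP-D3(BJ)/def2-SVP, comes to 11.4 kcal/mol at B3LYP-D3(BJ)/def2-SVP, 14.7 kcal/mol at PBE0-D3(BJ)/def2-SVP, 16.5 kcal/mol at ωB97X-D/def2-SVP, 15.0 kcal/mol at ωB97X-D/def2-TZVP and 16.0 kcal/mol at ωB97M-V/def2-TZVP. The blind forecast of 28.0 kcal/mol for the barrier in electronic energy with zero-point energy above the minimum at the reactant end of the path at ωB97M-V/def2-TZVP//B3LYP-D3(BJ)/def2-SVP in the gas phase was 12.0 kcal/mol too high.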